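The bonds to be made and broken can be read from the labelled reaction `C[N-:2][N+:4]#[C:5]C(F)(F)F.C[C:6](C=O)=[CH2:9]>>C[N:2]1[N:4]=[C:5](C(F)(F)F)[C@@:6](C)(C=O)[CH2:9]1`. As drawn, from left to right, this step is a 1,3-dipolar cycloaddition of a nitrile imine to an alkene. Two bonds are new on the product side, C5-C6 and N2-C9, and the drawing shows no pair of atoms parted outright. C6-C9 drops to a single bond, and C5-N4, drawn triple on the left, stands double on the right. The nitrile imine `C[N-:2][N+:4]#[C:5]C(F)(F)F` has the atoms N2, N4 and C5 in a chain, drawn with a formal negative charge on N2 and a formal positive charge on N4. N2 carries a methyl group and C5 a trifluoromethyl group. The alkene `[CH2:9]=[C:6](C)C=O` has its double bond between C6 and C9. C6 bears a methyl group and a formyl group, and C9 is a methylene end with two hydrogens. The product `C[N:2]1[CH2:9][C@:6](C)(C=O)[C:5](C(F)(F)F)=[N:4]1` is a five-membered ring of N2, N4, C5, C6 and C9, drawn with no formal charges. In this ring C6 holds four different neighbours, namely C5, C9, the methyl group and the formyl group, and the drawing gives it one defined configuration. The two levels differ in how the energy is computed, not in the structures: the geometries are those of B3LYP-D3(BJ)/def2-SVP; the energies are electronic, in the gas phase; reaction energies are differences between the separate, relaxed molecules of the two sides. From B3LYP-D3(BJ)/def2-SVP to ωB97M-V/def2-TZVP this step's reaction energy goes from -64.9 kcal/mol to -68.1 kcal/mol, a shift of -3.2 kcal/mol. Over 323 counted steps of this class, the median shift is -5.1 kcal/mol and eight of ten fall between -6.4 kcal/mol and -2.9 kcal/mol; among those counted, this step lies inside that span. On a further step of the class, take 5.1 kcal/mol off its reaction energy at B3LYP-D3(BJ)/def2-SVP to estimate the one at ωB97M-V/def2-TZVP, allowing 2.2 kcal/mol, that span's farthest reach from its median; it is the shift's spread that the margin measures: how near either level comes to the true value is another matter. Worked on this step, -64.9 kcal/mol less 5.1 kcal/mol makes -70.0 kcal/mol; the value computed at ωB97M-V/def2-TZVP is -68.1 kcal/mol, 1.9 kcal/mol away, inside the margin.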